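`C=C[N:6]=[N+:3]=[N-:1].c1coc([C:9]#[CH:5])n1`

Question: how far does the barrier of the cycloaddition of vinyl azide to a terminal alkyne move when the group on C9 is changed from oxazol-2-yl to 2-fluorophenyl?

The oxazol-2-yl member is drawn as `C=C[N:6]=[N+:3]=[N-:1].c1coc([C:9]#[CH:5])n1>>C=C[n:6]1[n:3][n:1][c:9](-c2ncco2)[cH:5]1`, and the 2-fluorophenyl member has the alkyne `[CH:5]#[C:9]c1ccccc1F` in its place. In both, the varied group sits directly on C9, an alkyne carbon that gains a bond. The oxazol-2-yl ring is attached through its carbon between ring nitrogen and ring oxygen. The 2-fluorophenyl ring carries its fluorine on the ring carbon next to the one bonded to C9. On the azide, N6 carries the vinyl group and N1 is the terminal nitrogen. C5 is the alkyne carbon that carries hydrogen. Two bonds form, N6-C5 and N1-C9. The product is a triazole, a ring of five atoms.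

From the structures, the forecaster reasoned that the filled orbital of the azide would act on the empty orbital of the alkyne. It reasoned that a lower empty orbital and a more electrophilic C9 should give a lower barrier, mistaking C9 for the electrophilic end of the alkyne, which with a conjugating acceptor on C9 is the far carbon, C5. The oxazol-2-yl group was thought to act as a flat, conjugating acceptor. The 2-fluorophenyl ring was expected to be only a weak acceptor. The ortho fluorine was expected to stand in the way of N1 on its approach to C9. The forecaster concluded that the oxazol-2-yl member should have the lower barrier, and it guessed a figure for the gap.

The level is ωB97M-V/def2-TZVP//B3LYP-D3(BJ)/def2-SVP in the gas phase, the energies are given in electronic energy and a barrier is counted from the separated molecules, unless something else is named. The blind forecast that the oxazol-2-yl member would have the lower barrier holds: the barrier in electronic energy above the separated molecules at ωB97M-V/def2-TZVP//B3LYP-D3(BJ)/def2-SVP in the gas phase for the 2-fluorophenyl member, 21.5 kcal/mol, is higher than that for the oxazol-2-yl member, 20.0 kcal/mol. As for the size of the gap, the blind forecast of 1.5 kcal/mol for the gap by which the oxazol-2-yl member would lie below the other, both barriers taken in electronic energy above the separated molecules at ωB97M-V/def2-TZVP//B3LYP-D3(BJ)/def2-SVP in the gas phase, came out exactly right, which counts as a hit. In the calculation, going from oxazol-2-yl to 2-fluorophenyl on C9, the barrier in electronic energy above the separated molecules at ωB97M-V/def2-TZVP//B3LYP-D3(BJ)/def2-SVP in the gas phase of the 2-fluorophenyl member lies 1.5 kcal/mol above that of the oxazol-2-yl member.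

The next place to look is the transition state of each member. The group stands on C9. The bond to ask about next is N1-C9. The bond orders are of Wiberg's kind, in the IAO basis, at B3LYP-D3(BJ)/def2-SVP. Across the two members, the two members are about the same in the N1-C9 distance, the mean share of their change in bond order that the two forming bonds have made and the synchronicity, all at the transition state.

The remaining forming bond is N6-C5, at the alkyne carbon that carries hydrogen. Here the optimised structures have it this way: N6-C5 at the transition state of the oxazol-2-yl member, 2.16 Å, is longer than that bond at the transition state of the 2-fluorophenyl member, 2.12 Å. Within the oxazol-2-yl member, N6-C5 at the transition state of the oxazol-2-yl member, 2.16 Å, is shorter than N1-C9, 2.25 Å, and at the transition state of the oxazol-2-yl member, N6-C5 and N1-C9 are about equally far along. Within the 2-fluorophenyl member, N6-C5 at the transition state of the 2-fluorophenyl member, 2.12 Å, is shorter than N1-C9, 2.25 Å, and N6-C5 and N1-C9 are about equally far along at the transition state of the 2-fluorophenyl member. As for the place on the path, the transition state is early in both members.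

Now for where the step ends, at the triazole: the reaction energy in electronic energy between the separate, relaxed molecules of the two sides at ωB97M-V/def2-TZVP//B3LYP-D3(BJ)/def2-SVP in the gas phase for the oxazol-2-yl member, -76.0 kcal/mol, and that for the 2-fluorophenyl member, -75.0 kcal/mol, are about the same. A last comparison stays with the geometries themselves: the barrier in electronic energy above the separated molecules at B3LYP-D3(BJ)/def2-SVP in the gas phase for the 2-fluorophenyl member, 15.5 kcal/mol, is higher than that for the oxazol-2-yl member, 14.4 kcal/mol.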